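`O=C(C(F)(F)F)[C:6](=[CH2:9])[CH2:1][CH2:5][C:3](C(=O)C(F)(F)F)=[CH2:4]`

Bonds first: C9-C4 has to form and C1-C5 has to break in `O=C(C(F)(F)F)[C:6](=[CH2:9])[CH2:1][CH2:5][C:3](C(=O)C(F)(F)F)=[CH2:4]>>O=C(C(F)(F)F)[C:6]([CH2:9][CH2:4][C:3](C(=O)C(F)(F)F)=[CH2:5])=[CH2:1]`.

Walking the chain as drawn: C9 is a methylene end, double-bonded to C6. C6 is bonded to C1, C1 to C5, C5 to C3, and C3 is double-bonded to the other methylene end, C4. C6 and C3 each carry a carbonyl group, and each carbonyl carbon carries a trifluoromethyl group. So the two methylene ends get joined, and the link in the middle of the chain is lost. C6-C1 rises to a double bond. C5-C3 rises to a double bond. C9-C6 drops to a single bond. C3-C4 drops to a single bond. On the right-hand side, C1 and C5 are the new methylene ends.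

The step drawn here, read from left to right, is a Cope rearrangement. The molecules on the two sides of this step are the same, though atoms have changed places: the step is degenerate.

At the saddle point the reacting atoms form a ring of six atoms, a boat. Note for later: the saddle point and the minima on both sides were optimised at B3LYP-D3(BJ)/def2-SVP in gas phase, and every other level is a single point on those structures.

Open questions: how high is this saddle point above the reactant, and what number does each level put on it?

Convention for these notes: what follows is electronic energy at B3LYP-D3(BJ)/def2-SVP in the gas phase, with each barrier counted from the reactant at its lowest located minimum, wherever nothing else is named. On the level used for the optimisation, the calculation gives a barrier of 37.4 kcal/mol in electronic energy above the reactant at its lowest located minimum at B3LYP-D3(BJ)/def2-SVP in the gas phase. The first single point brings a barrier of 38.7 kcal/mol in electronic energy above the reactant at its lowest located minimum at B3LYP/def2-SVP//B3LYP-D3(BJ)/def2-SVP in the gas phase. The second single point brings a barrier of 42.3 kcal/mol in electronic energy above the reactant at its lowest located minimum at ωB97X-D/def2-TZVP//B3LYP-D3(BJ)/def2-SVP in the gas phase.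

Now the two ends of the step. Between them the calculation has a reaction energy that comes to 0.0 kcal/mol in electronic energy between the reactant and the product, each at its lowest located minimum at B3LYP-D3(BJ)/def2-SVP in the gas phase. The first single point returns a reaction energy that comes to 0.0 kcal/mol in electronic energy between the reactant and the product, each at its lowest located minimum at B3LYP/def2-SVP//B3LYP-D3(BJ)/def2-SVP in the gas phase. The second returns a reaction energy that comes to 0.0 kcal/mol in electronic energy between the reactant and the product, each at its lowest located minimum at ωB97X-D/def2-TZVP//B3LYP-D3(BJ)/def2-SVP in the gas phase.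

Last, the barrier shifts, pair by pair. Taking the pair that shares a basis set, at B3LYP-D3(BJ)/def2-SVP, in electronic energy, the D3(BJ) dispersion term lowers the barrier, counted from the reactant at its lowest located minimum, by 1.3 kcal/mol. Then comes the pair with two different basis sets: from B3LYP-D3(BJ)/def2-SVP to ωB97X-D/def2-TZVP//B3LYP-D3(BJ)/def2-SVP the barrier, counted from the reactant at its lowest located minimum, rises by 4.9 kcal/mol; both barriers are in electronic energy in the gas phase.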